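The bonds to be made and broken are named by the labels of `N#C[C:2](/[CH:9]=[CH:6]\[CH3:3])=[O:8]>>N#C/[C:2](=[CH:9]/[CH:6]=[CH2:3])[OH:8]`: H3-O8 forms and H3-C3 breaks. The step drawn here, read from left to right, is a [1,5] sigmatropic shift of hydrogen from a methyl group, cis to the carbonyl group, to the oxygen of an enone or enal, giving a dienol. The reactant is a cyano enone. H3 is one of the three hydrogens on C3, the methyl carbon attached to C6. O8 is the carbonyl oxygen on C2, and C2 also bears the cyano group and C9. C6 and C9 each carry one hydrogen and are joined by a double bond. Along the chain between C3 and O8, C3-C6 rises to a double bond, C6-C9 drops to a single bond, C9-C2 rises to a double bond and C2-O8 drops to a single bond. The product is a dienol with a hydroxyl group at O8 on C2, and C3 now ends the chain as a methylene carbon with two hydrogens. Electronic energies in the gas phase, barriers from the reactant at its lowest located minimum; both levels on geometries from B3LYP-D3(BJ)/def2-SVP. This step's barrier reads 29.4 kcal/mol at M06-2X/def2-TZVP and 30.5 kcal/mol at ωB97M-V/def2-TZVP, a move by +1.1 kcal/mol. That move has a median of +0.5 kcal/mol in its class (225 steps computed alike) and runs from +0.2 kcal/mol to +0.8 kcal/mol in eight of ten: this step lies over the upper end of that span. Add the class's median to a barrier at M06-2X/def2-TZVP: in eight of ten or more of these steps the sum lay within 0.3 kcal/mol of the barrier at ωB97M-V/def2-TZVP; on a next step of the class allow for as much. Before anything is added, this step's two barriers stand 1.1 kcal/mol apart; once the median is added the distance is 0.6 kcal/mol (the sum: 29.9 kcal/mol): outside the allowance. This step belongs to the 225 steps counted.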